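Problem. Ethenol and a guanidine-substituted isocyanate combine to one molecule with a four-membered ring: `O[CH:6]=[CH2:8].[H]/N=C(/N)[N:1]=[C:5]=O>>[H]/N=C(/N)[N:1]1[C:5](=O)[CH:6](O)[CH2:8]1`. How high is the barrier, and what are the C6-C5 and C8-N1 distances at the transition state? The energies are electronic energies at B3LYP-D3/TZVP in the gas phase, each side as the set optimised it, each molecule on its own: the energies and the saddle point come from the RGD1 data set, which assigned the saddle point to this reaction with a trained classifier and reports no path followed from it at a DFT level. Ours are the bond orders (Wiberg, IAO basis) and the IAO charges, at B3LYP-D3(BJ)/def2-SVP on the set's geometries.

Solution. The drawn structures fix the bonds. In the reactants C6 carries the hydroxyl group and is doubly bonded to the methylene carbon C8, while N1 is doubly bonded to C5, which also carries the oxygen of the isocyanate. In the product C6-C5 and C8-N1 are new bonds. C6-C8 drops to a single bond, and N1-C5 drops to a single bond as well. The reacting atoms C6, C5, N1 and C8 therefore form a ring of four atoms at the transition state.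

The forecaster reasoned that C5 is the electrophilic site of the isocyanate and that C8 is the nucleophilic end of the enol. It reasoned that joining the hydroxyl-bearing C6 to C5 pairs the polarities badly, so the barrier should be raised. The forecaster mistakenly argued that the guanidine group on N1 feeds electron density into the isocyanate, which would make C5 a poorer electrophile and should add to the barrier; in fact N1 is bonded to the group's C=N carbon, which withdraws electron density. For the geometry the forecaster expected the carbon-carbon contact to be the tighter of the two and the carbon-nitrogen contact to be the wider one.

For the height of the saddle point the calculation gives a barrier of 42.1 kcal/mol above the separate reactants. The blind forecast of 30.0 kcal/mol for the barrier lies 12.1 kcal/mol under the calculated value. The product side follows with a reaction energy that comes to -10.7 kcal/mol. The back reaction has a reverse barrier of 52.8 kcal/mol above the product.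

The optimised saddle point has 1.76 Å for C6-C5 and 2.29 Å for C8-N1 at the transition state. On the carbon-carbon distance: the forecast of 2.05 Å for C6-C5 is 0.29 Å longer than the calculated value. As for the contact to nitrogen, the forecast of 2.45 Å for C8-N1 is 0.16 Å longer than the calculated value. How far has each new bond come? In terms of bond order, C6-C5 stands at 64% of its change in bond order, and C8-N1 stands at 25% of its change in bond order.

Answer: a barrier of 42.1 kcal/mol above the separate reactants at B3LYP-D3/TZVP; C6-C5 at 1.76 Å and C8-N1 at 2.29 Å at the transition state.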